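The reactant `CCC/[C:7](C)=[S+:1]/[O-:9]` carries a propyl group and a methyl group on C7, and C7 is double-bonded to S1, which bears O9. Sulfur is drawn with a formal positive charge and oxygen with a formal negative charge. The partner `[CH:8]#[C:3]C(F)F` is a terminal alkyne: C3 carries the difluoromethyl group and C8 carries a hydrogen.

Which new bonds can form? The reactive ends C7 and O9 can meet the two alkyne carbons in two ways. On the substituted carbon at oxygen path, C7-C8 forms and O9-C3 forms: `CCC/[C:7](C)=[S+:1]/[O-:9].FC(F)[C:3]#[CH:8]>>CCC[C@@:7]1(C)[S:1][O:9][C:3](C(F)F)=[CH:8]1`. On the substituted carbon at carbon path, C7-C3 forms and O9-C8 forms: `CCC/[C:7](C)=[S+:1]/[O-:9].FC(F)[C:3]#[CH:8]>>CCC[C@:7]1(C)[S:1][O:9][CH:8]=[C:3]1C(F)F`. Either way two bonds form, C7-S1 drops to a single bond, C3-C8 drops from a triple to a double bond, and a ring of five atoms closes, made of C7, S1, O9 and the two alkyne carbons. The difluoromethyl group ends up next to oxygen in one product and next to C7 in the other.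

Which of the two should have the lower barrier? The forecaster reasoned that the difluoromethyl group would polarise the triple bond only weakly. It thought that the electronic pull would send oxygen to C8 and C3 to C7. The forecaster argued that C3 arriving at C7 would press the difluoromethyl group against the propyl and methyl groups. It reasoned that the small oxygen beside C3 would accommodate that group comfortably. The forecaster expected that this effect would outweigh the weak polarisation and that the substituted carbon at oxygen path would have the lower barrier. Barriers are counted from the separated molecules; unless something else is named they are given in electronic energy, in the gas phase, at ωB97M-V/def2-TZVP//B3LYP-D3(BJ)/def2-SVP. The blind forecast that the substituted carbon at oxygen path would have the lower barrier does not hold: the barrier in electronic energy above the separated molecules at ωB97M-V/def2-TZVP//B3LYP-D3(BJ)/def2-SVP in the gas phase on the substituted carbon at oxygen path, 21.5 kcal/mol, and that on the substituted carbon at carbon path, 21.5 kcal/mol, are about the same.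

The two transition states come next, each with the reacting atoms in a ring of five atoms. Charges are IAO charges and bond orders are Wiberg bond orders in the IAO basis, at B3LYP-D3(BJ)/def2-SVP. How far have the new bonds come? The calculation finds that C7-C8 has covered 34% of the way to its product bond order at the transition state of the substituted carbon at oxygen path, and that O9-C3 has covered 25% of the way to its product bond order. In the other arm, C7-C3 has covered 27% of the way to its product bond order at the transition state of the substituted carbon at carbon path, and O9-C8 has covered 34% of the way to its product bond order. The transition state is early in both paths.

Where do the two barriers stand against each other? Side by side, the barrier in electronic energy above the separated molecules at ωB97M-V/def2-TZVP//B3LYP-D3(BJ)/def2-SVP in the gas phase of the substituted carbon at carbon path and that of the substituted carbon at oxygen path lie 0.0 kcal/mol apart, which counts as about the same. The substituted carbon at oxygen path and the substituted carbon at carbon path lie too close to name a winner.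

Where does the charge sit at these two saddle points? Take the atoms C7 and O9 of the reactant. The charge on C7 at the transition state of the substituted carbon at oxygen path, -0.09 e, and that at the transition state of the substituted carbon at carbon path, -0.08 e, are about the same. The charge on O9 at the transition state of the substituted carbon at carbon path, -0.67 e, is more positive than that at the transition state of the substituted carbon at oxygen path, -0.71 e. Now the alkyne carbons, named by the partner each one meets. The carbon meeting C7 carries a charge of -0.23 e on C8 at the transition state of the substituted carbon at oxygen path, and the carbon meeting O9 carries a charge of 0.01 e on C3. In the reverse arrangement, the carbon meeting C7 carries a charge of -0.17 e on C3 at the transition state of the substituted carbon at carbon path, and the carbon meeting O9 carries a charge of -0.07 e on C8.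

What of the two ring products, `CCC[C@]1(C)C=C(C(F)F)OS1` and `CCC[C@]1(C)SOC=C1C(F)F`? The reaction energy in electronic energy between the separate, relaxed molecules of the two sides at ωB97M-V/def2-TZVP//B3LYP-D3(BJ)/def2-SVP in the gas phase on the substituted carbon at oxygen path, -51.8 kcal/mol, is higher than that on the substituted carbon at carbon path, -53.3 kcal/mol.

One further comparison of the barriers remains. The barrier in electronic energy above the separated molecules at B3LYP-D3(BJ)/def2-SVP in the gas phase on the substituted carbon at oxygen path, 12.2 kcal/mol, is higher than that on the substituted carbon at carbon path, 10.6 kcal/mol.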